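When `CS(=O)(=O)N=[N+]=[N-]` adds across the double bond of `C=CC(=O)C1CC1`, which end of the azide lands on the carbon that carries the carbonyl group?

Start with the labels, I always mix them up. In `CS(=O)(=O)[N:7]=[N+:5]=[N-:8]` the chain runs N7, N5, N8: N7 carries the methanesulfonyl group, N5 is the central nitrogen with the formal plus charge, and N8 is the terminal nitrogen with the formal minus charge. In `O=C(C1CC1)[CH:4]=[CH2:1]` the double bond is C4-C1: C4 bears the carbonyl group with its cyclopropyl ring, and C1 is the bare methylene end.

Each end of the azide has to find a carbon, and there are two ways to pair them. The substituted carbon at substituted nitrogen path runs `CS(=O)(=O)[N:7]=[N+:5]=[N-:8].O=C(C1CC1)[CH:4]=[CH2:1]>>CS(=O)(=O)[N:7]1[N:5]=[N:8][CH2:1][C@H:4]1C(=O)C1CC1`, and its new bonds are N7-C4 and N8-C1. The substituted carbon at terminal nitrogen path runs `CS(=O)(=O)[N:7]=[N+:5]=[N-:8].O=C(C1CC1)[CH:4]=[CH2:1]>>CS(=O)(=O)[N:7]1[N:5]=[N:8][C@H:4](C(=O)C2CC2)[CH2:1]1`, and its new bonds are N7-C1 and N8-C4. On both paths C4-C1 drops to a single bond and N7-N5 drops to a single bond. Either way the drawn product holds a five-membered ring of the three nitrogens and the two carbons. The two products differ in what C4 is bonded to: N7 in one, N8 in the other.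

Still open: how far has each new bond come at its transition state? How high is each barrier? And where do the two transition states differ?

Now the transition states. On each path the reacting atoms form a ring of five atoms, and both are s-cis: the oxygen of the carbonyl group on C4 stands on the same side of its bond to C4 as the double bond C4-C1. For the numbers on bonds and atoms, the bond orders are of Wiberg's kind, in the IAO basis and the charges are IAO charges, at B3LYP-D3(BJ)/def2-SVP. N7-C4 has covered 31% of the way to its product bond order at the transition state of the substituted carbon at substituted nitrogen path, and N8-C1 has covered 43% of the way to its product bond order. Over on the other pairing, N7-C1 has covered 42% of the way to its product bond order at the transition state of the substituted carbon at terminal nitrogen path, and N8-C4 has covered 31% of the way to its product bond order. The transition state is early in both paths.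

Now the energies, where the setting, unless another is named: electronic energy, ωB97M-V/def2-TZVP//B3LYP-D3(BJ)/def2-SVP, the gas phase, with a barrier measured from the separated molecules. Setting the two paths side by side, going from the substituted carbon at substituted nitrogen path to the substituted carbon at terminal nitrogen path lowers the barrier in electronic energy above the separated molecules at ωB97M-V/def2-TZVP//B3LYP-D3(BJ)/def2-SVP in the gas phase by 2.0 kcal/mol, from 16.0 kcal/mol to 14.0 kcal/mol. The substituted carbon at terminal nitrogen path is favoured over the substituted carbon at substituted nitrogen path, of the paths computed.

What tells the two transition states apart? Start with the charge at N7, the nitrogen that carries the sulfonyl group: the charge on N7 at the transition state of the substituted carbon at substituted nitrogen path, -0.44 e, is more negative than that at the transition state of the substituted carbon at terminal nitrogen path, -0.41 e. The terminal atom of the azide comes next: the charge on N8 at the transition state of the substituted carbon at substituted nitrogen path, -0.12 e, and that at the transition state of the substituted carbon at terminal nitrogen path, -0.11 e, are about the same. And the two carbons of the old double bond? The calculation has a charge of -0.14 e on C4 at the transition state of the substituted carbon at substituted nitrogen path beside a charge of -0.25 e on C1. On the other path the same two atoms carry a charge of -0.22 e on C4 at the transition state of the substituted carbon at terminal nitrogen path and a charge of -0.19 e on C1.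

What about the two products? The reaction energy in electronic energy between the separate, relaxed molecules of the two sides at ωB97M-V/def2-TZVP//B3LYP-D3(BJ)/def2-SVP in the gas phase on the substituted carbon at substituted nitrogen path, -29.8 kcal/mol, and that on the substituted carbon at terminal nitrogen path, -29.0 kcal/mol, are about the same.

To close, a second look at the two barriers: the barrier in electronic energy above the separated molecules at B3LYP-D3(BJ)/def2-SVP in the gas phase on the substituted carbon at substituted nitrogen path, 8.1 kcal/mol, is higher than that on the substituted carbon at terminal nitrogen path, 6.6 kcal/mol.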